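What do we mean by "the barrier" of this step, when one saddle point can be quoted as several different numbers?

Look at the bonds in `C=C/[CH:6]=[CH:1]\[CH:3]=[CH:2]/[CH2:7]OC(C)C>>C=C[CH2:6]/[CH:1]=[CH:3]\[CH:2]=[CH:7]\OC(C)C`: H7-C7 has to break and H7-C6 has to form. The hydrogen H7 leaves C7, the carbon bearing the isopropoxy group, for C6, the carbon attached to the vinyl group. Between those two carbons lies the chain C1, C3, C2. In the drawn product, C7-C2 rises to a double bond and C3-C1 rises to a double bond. C2-C3 drops to a single bond, and so does C1-C6.

The step drawn here, read from left to right, is a [1,5]-sigmatropic hydrogen shift.

Three questions are open. How high is the saddle point? How far does its number move from one kind of energy to the next? From which point does the count begin?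

We need a convention before any energy can be quoted. The setting, unless another is named: electronic energy, ωB97M-V/def2-TZVP//B3LYP-D3(BJ)/def2-SVP, the gas phase, with a barrier measured from the reactant at its lowest located minimum. On that footing, the step has a 37.3 kcal/mol barrier above the reactant at its lowest located minimum, in electronic energy at ωB97M-V/def2-TZVP//B3LYP-D3(BJ)/def2-SVP in the gas phase.

Now let us go through the kinds of energy in turn. Zero-point energy is the vibrational energy that a molecule retains even in its ground state. Once it is included, the step has a 33.7 kcal/mol barrier above the reactant at its lowest located minimum, in electronic energy with zero-point energy at ωB97M-V/def2-TZVP//B3LYP-D3(BJ)/def2-SVP in the gas phase.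

Enthalpy comes next, with a 33.1 kcal/mol barrier above the reactant at its lowest located minimum, in enthalpy at ωB97M-V/def2-TZVP//B3LYP-D3(BJ)/def2-SVP in the gas phase.

For free energy, the calculation gives a 35.7 kcal/mol barrier above the reactant at its lowest located minimum, in free energy (harmonic, 1 atm) at ωB97M-V/def2-TZVP//B3LYP-D3(BJ)/def2-SVP in the gas phase.

The treatment of the low modes is a further choice, and here the step has a 34.9 kcal/mol barrier above the reactant at its lowest located minimum, in free energy (low modes after Grimme, 1 atm) at ωB97M-V/def2-TZVP//B3LYP-D3(BJ)/def2-SVP in the gas phase.

The standard state is one more choice. With the harmonic treatment, the figure becomes a 35.7 kcal/mol barrier above the reactant at its lowest located minimum, in free energy (harmonic, 1 M) at ωB97M-V/def2-TZVP//B3LYP-D3(BJ)/def2-SVP in the gas phase. With the other treatment of the low modes, it becomes a 34.9 kcal/mol barrier above the reactant at its lowest located minimum, in free energy (low modes after Grimme, 1 M) at ωB97M-V/def2-TZVP//B3LYP-D3(BJ)/def2-SVP in the gas phase.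

So where does the count begin? The minimum at the reactant end of the path is a starting point of its own, and from there the step has a 32.2 kcal/mol barrier above the minimum at the reactant end of the path, in electronic energy at ωB97M-V/def2-TZVP//B3LYP-D3(BJ)/def2-SVP in the gas phase.

Finally, where does the step lead?

The path has a reaction energy of -5.9 kcal/mol between the minima at the two ends of the path, in electronic energy at ωB97M-V/def2-TZVP//B3LYP-D3(BJ)/def2-SVP in the gas phase.

The geometry level gives a reaction energy of -5.3 kcal/mol between the minima at the two ends of the path, in electronic energy at B3LYP-D3(BJ)/def2-SVP in the gas phase.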